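`CC(=O)c1ccc([N:7]2[CH2:5][C:2]2(C#N)C#N)cc1`

C2-C5 has to break, and N7-C5 rises to a double bond. Those are the bonds to track along the path. The step as drawn, left to right: `CC(=O)c1ccc([N:7]2[CH2:5][C:2]2(C#N)C#N)cc1>>CC(=O)c1ccc([N+:7](=[CH2:5])[C-:2](C#N)C#N)cc1`.

As drawn, from left to right, this step is a ring opening of an aziridine to an azomethine ylide.

Reading the left side: N7, C5 and C2 make a three-membered ring. N7 also carries a benzene ring with an acetyl group in the para position, C5 is a methylene carbon with its two hydrogens, and C2 carries two cyano groups. Reading the right side: the ring is gone, N7 is drawn with a plus sign and a double bond to C5, and C2 is drawn with a minus sign. C2 still carries both cyano groups, and C5 keeps its two hydrogens. N7 and C2 stay bonded in the drawing, so the three atoms end up as an open chain with N7 in the middle, C5 at one end and C2 at the other. The benzene ring and the acetyl group are drawn alike on both sides.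

Conventions for everything below, written down once: barriers are counted from the minimum at the reactant end of the path; unless something else is named they are given in electronic energy, in the gas phase, at B3LYP-D3(BJ)/def2-SVP. Charges are IAO charges and bond orders are Wiberg bond orders in the IAO basis.

The bond to watch is C2-C5, the one that breaks. What are its length and bond order at a point on the climb? At 27% of the stretch of the path in which the bonds change the electronic energy at B3LYP-D3(BJ)/def2-SVP in the gas phase is 16.4 kcal/mol above the minimum at the reactant end of the path, with C2-C5 at 1.76 Å (bond order 0.78).

The path runs in one stage. Where does the transition state lie? The transition state comes at 64% of the stretch of the path in which the bonds change. Judged by how far the bond changes have come, the transition state is central.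

At which point of the stretch is C2-C5 through the middle of its change? C2-C5 reaches half of its change at 58% of the stretch of the path in which the bonds change.

How high is the barrier? The calculation finds a 24.7 kcal/mol barrier in electronic energy above the minimum at the reactant end of the path at B3LYP-D3(BJ)/def2-SVP in the gas phase. Beside it stands a 32.9 kcal/mol barrier in electronic energy above the minimum at the reactant end of the path at ωB97M-V/def2-TZVP//B3LYP-D3(BJ)/def2-SVP in the gas phase.

How long is C2-C5 at the top of the path, and what is left of its bond order? At 64% of the stretch of the path in which the bonds change the electronic energy at B3LYP-D3(BJ)/def2-SVP in the gas phase is 24.7 kcal/mol above the minimum at the reactant end of the path, with C2-C5 at 2.02 Å (bond order 0.51).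

At 64% of that stretch the path is not yet at its end: the energy there lies 24.8 kcal/mol above the minimum at the product end of the path. The step carries a reaction energy of -0.1 kcal/mol in electronic energy between the minima at the two ends of the path at B3LYP-D3(BJ)/def2-SVP in the gas phase. This step's reaction energy is better taken from ωB97M-V/def2-TZVP, which on the same geometries gives +7.8 kcal/mol. In electronic energy the step is therefore uphill, not downhill.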